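`C[C:4]([CH:7]=[CH2:1])=[CH2:6].O=C[C:8](Br)=[CH2:3]`

Let us draw the ring of atoms in which the bonds change: C1, C7, C4, C6, C3 and C8, six reacting atoms closed into a ring at the saddle point, with the diene s-cis and the approach endo. The diene is `C[C:4]([CH:7]=[CH2:1])=[CH2:6]`, with its methyl group on C4. Its partner is `O=C[C:8](Br)=[CH2:3]`, where C8 carries both the bromine and the aldehyde group and C3 is a plain methylene end. Two bonds form: C1-C8 is a new bond, and C6-C3 is a new bond. Inside the diene, C1-C7 drops to a single bond and C4-C6 drops to a single bond, while C7-C4 rises to a double bond. In the other molecule, C8-C3 drops to a single bond. What we end up drawing is `C[C:4]1=[CH:7][CH2:1][C@:8](Br)(C=O)[CH2:3][CH2:6]1`, a cyclohexene in which C8 has become a stereocentre.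

The saddle point and the minima on both sides of it are optimised at B3LYP-D3(BJ)/def2-SVP in the gas phase; every other level we bring in is a single point on those same structures. That leaves us with some questions on the board. How high is the climb to this saddle point? How does that number depend on the level we name beside it? What does the dispersion term contribute on its own?

We write our convention on the board: energies are given in electronic energy at B3LYP-D3(BJ)/def2-SVP in the gas phase, unless something else is named, and a barrier is counted from the separated molecules.

We take the shifts before the barriers. The dispersion term comes with its own statement: at B3LYP-D3(BJ)/def2-SVP, in electronic energy, the D3(BJ) dispersion term lowers the barrier, counted from the separated molecules, by 9.7 kcal/mol. Now we keep that term and exchange the basis set: going from B3LYP-D3(BJ)/def2-SVP to B3LYP-D3(BJ)/6-31G(d)//B3LYP-D3(BJ)/def2-SVP, in electronic energy in the gas phase, moves the barrier, counted from the separated molecules, by 0.4 kcal/mol, which counts as about the same. Then we turn to the remaining level: going from B3LYP-D3(BJ)/def2-SVP to ωB97M-V/def2-TZVP//B3LYP-D3(BJ)/def2-SVP, in electronic energy in the gas phase, raises the barrier, counted from the separated molecules, by 8.0 kcal/mol.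

With the shifts written down, we can set the barriers themselves beside them, in the same order of levels. For this one saddle point, the barrier in electronic energy above the separated molecules in the gas phase, always with the saddle point and the minima on both sides as optimised at B3LYP-D3(BJ)/def2-SVP, comes to 6.4 kcal/mol at B3LYP-D3(BJ)/def2-SVP, 16.1 kcal/mol at B3LYP/def2-SVP, 6.0 kcal/mol at B3LYP-D3(BJ)/6-31G(d) and 14.5 kcal/mol at ωB97M-V/def2-TZVP.

The reaction energies get their own corner of the board, again level by level. At the geometry's own level the calculation finds a reaction energy in electronic energy between the separate, relaxed molecules of the two sides at B3LYP-D3(BJ)/def2-SVP in the gas phase that comes to -49.7 kcal/mol. Leaving the dispersion term out, we have a reaction energy in electronic energy between the separate, relaxed molecules of the two sides at B3LYP/def2-SVP//B3LYP-D3(BJ)/def2-SVP in the gas phase that comes to -41.1 kcal/mol. With the other basis set we obtain a reaction energy in electronic energy between the separate, relaxed molecules of the two sides at B3LYP-D3(BJ)/6-31G(d)//B3LYP-D3(BJ)/def2-SVP in the gas phase that comes to -49.9 kcal/mol. The remaining single points yield a reaction energy in electronic energy between the separate, relaxed molecules of the two sides at ωB97M-V/def2-TZVP//B3LYP-D3(BJ)/def2-SVP in the gas phase that comes to -49.9 kcal/mol.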